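What really happens, bond by bond, in this step: `CC[C:9]#[N+:1][CH2-:6].[CH2:4]=[O:5]>>CC[C:9]1=[N:1][CH2:6][O:5][CH2:4]1`?

Good question, and we can take it slowly, starting with what the drawing tells us. C9 carries an ethyl group and is triply bonded to N1, which bears a formal positive charge. N1 is also bonded to C6, a methylene end with a formal negative charge. The other molecule has no substituents at all: C4, with its two hydrogens, is doubly bonded to O5. The step drawn here, read from left to right, is a 1,3-dipolar cycloaddition of a nitrile ylide to a carbonyl group. Partner A is `[CH2-:6][N+:1]#[C:9]CC`, which bears N1, C6 and C9, and partner B is `[CH2:4]=[O:5]`, which bears C4 and O5.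

Now compare the two sides of the arrow. The product is a ring of five atoms, and the ethyl group is still in place on it. Two bonds form, C9-C4 and C6-O5, while C9-N1 drops to a double bond and C4-O5 drops to a single bond. The drawing leaves several questions open. What does the transition state look like? What does it cost to reach? Where does the step end?

Begin with the geometry. The saddle point, with a single imaginary frequency of 188i cm-1, has 2.15 Å for C9-C4 and 2.54 Å for C6-O5 at the transition state. For comparison, the ring has a C9-C4 distance of 1.52 Å at the product end of the path and a C6-O5 distance of 1.43 Å.

Distances alone give only part of the picture, so we also need bond orders. The bond orders are of Wiberg's kind, in the IAO basis, at B3LYP-D3(BJ)/def2-SVP. How far has each new bond come? The optimised structure has a C9-C4 bond order of 0.35 at the transition state and a C6-O5 bond order of 0.14. Put as progress, C9-C4 stands at 28% of its change in bond order, and C6-O5 stands at 12% of its change in bond order. What of C4-O5 and C6-N1? Here the same structure has a C4-O5 bond order of 1.67 and a C6-N1 bond order of 1.59. So where does this point lie between the two ends? On average the two forming bonds stand at 20% of their change in bond order, and this is an early transition state. Along the path the bonds change in one stage.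

Now we can turn to the energies. Energies are given in free energy (low modes after Grimme, 1 atm) at ωB97M-V/def2-TZVP//B3LYP-D3(BJ)/def2-SVP in the gas phase, unless something else is named, and a barrier is counted from the complex of the two partners. Which pairing of filled and empty orbitals lies closer? The gap from the HOMO of partner A to the LUMO of partner B at B3LYP-D3(BJ)/def2-SVP, 4.0 eV, is smaller than the gap from the HOMO of partner B to the LUMO of partner A at B3LYP-D3(BJ)/def2-SVP, 7.3 eV. What does it cost to bend each partner into shape? The electronic distortion energy of partner B at B3LYP-D3(BJ)/def2-SVP in the gas phase, 4.2 kcal/mol, is smaller than that of partner A, 7.2 kcal/mol. Once they are bent, the calculation has an electronic interaction energy of -16.5 kcal/mol between the two distorted partners at the transition state at B3LYP-D3(BJ)/def2-SVP in the gas phase.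

How high is the climb, then? The step needs a 3.9 kcal/mol barrier in free energy (low modes after Grimme, 1 atm) above the complex of the two partners at ωB97M-V/def2-TZVP//B3LYP-D3(BJ)/def2-SVP in the gas phase. And where does it end? The ring comes with a reaction energy of -55.3 kcal/mol in free energy (low modes after Grimme, 1 atm) between the minima at the two ends of the path at ωB97M-V/def2-TZVP//B3LYP-D3(BJ)/def2-SVP in the gas phase.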